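Start with the propyl member, `CCC/[N:4]=[CH:3]/[CH:8]=[CH:5]\[O:2][C:6](C)=O`: O2 carries the acetyl group with its carbonyl carbon C6, O2 sits on C5, C5 is linked through C8 to C3, and at the other end of the chain N4 carries the propyl group and a double bond to C3. The whole step as drawn: `CCC/[N:4]=[CH:3]/[CH:8]=[CH:5]\[O:2][C:6](C)=O>>CCC[N:4](/[CH:3]=[CH:8]\[CH:5]=[O:2])[C:6](C)=O`. N4-C6 forms and O2-C6 breaks, which moves the acetyl group from O2 to N4. Along the chain, N4-C3 drops to a single bond, C3-C8 rises to a double bond, C8-C5 drops to a single bond and C5-O2 rises to a double bond, leaving an aldehyde at C5 and an amide nitrogen at N4.

The other member is `C[C:6](=O)[O:2]/[CH:5]=[CH:8]\[CH:3]=[N:4]\c1cccc(Cl)c1`, with the same chain and the same acetyl group. The one change is the group on N4: 3-chlorophenyl in place of propyl. It stands directly on a reacting atom, the one that forms N4-C6.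

The forecaster reasoned that N4 would give up its lone pair toward C6 and take on positive character at the transition state. The forecaster argued that whatever kept that lone pair available should lower the barrier. The forecaster judged that a propyl group would donate electron density through its bonds and leave the lone pair free. The 3-chlorophenyl group was expected to tie the lone pair into the ring, and the meta chlorine was expected to withdraw electron density on top of that. Both effects should make N4 a poorer nucleophile. The forecaster concluded that the propyl member would have the lower barrier, and it also guessed how wide the gap would be.

Energies are given in electronic energy at ωB97M-V/def2-TZVP//B3LYP-D3(BJ)/def2-SVP in the gas phase, unless something else is named, and a barrier is counted from the reactant at its lowest located minimum. On the order of the pair, the blind forecast that the propyl member would have the lower barrier holds: the barrier in electronic energy above the reactant at its lowest located minimum at ωB97M-V/def2-TZVP//B3LYP-D3(BJ)/def2-SVP in the gas phase for the propyl member, 14.0 kcal/mol, is lower than that for the 3-chlorophenyl member, 16.2 kcal/mol. The barrier in electronic energy above the reactant at its lowest located minimum at ωB97M-V/def2-TZVP//B3LYP-D3(BJ)/def2-SVP in the gas phase of the propyl member lies 2.2 kcal/mol below that of the 3-chlorophenyl member. The blind forecast of 4.0 kcal/mol for the gap by which the propyl member would lie below the other, both barriers taken in electronic energy above the reactant at its lowest located minimum at ωB97M-V/def2-TZVP//B3LYP-D3(BJ)/def2-SVP in the gas phase, came out 1.8 kcal/mol too large, which counts as a hit.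

Now the saddle point of each member, with the same questions for both. Charges are IAO charges and bond orders are Wiberg bond orders in the IAO basis, at B3LYP-D3(BJ)/def2-SVP. The group on N4 sends me to N4-C6, then to O2-C6, then to the charges on N4, O2 and C6. The two members are about the same in the mean share of their change in bond order that the two forming and breaking bonds have made, the charge on N4, the charge on O2 and the charge on C6, all at the transition state.

Next question: how evenly do the two bonds change? The synchronicity at the transition state of the propyl member, 0.82, is smaller than that at the transition state of the 3-chlorophenyl member, 0.88.

Where does each step end? The products are `CCC[N:4](/[CH:3]=[CH:8]\[CH:5]=[O:2])[C:6](C)=O` and `C[C:6](=O)[N:4](/[CH:3]=[CH:8]\[CH:5]=[O:2])c1cccc(Cl)c1`, each with its own group on N4 beside the acetyl group. For the step as a whole, the reaction energy in electronic energy between the separate, relaxed molecules of the two sides at ωB97M-V/def2-TZVP//B3LYP-D3(BJ)/def2-SVP in the gas phase for the propyl member, -4.7 kcal/mol, is lower than that for the 3-chlorophenyl member, -0.6 kcal/mol.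

The final entry in these notes concerns the method behind the geometries: the barrier in electronic energy above the reactant at its lowest located minimum at B3LYP-D3(BJ)/def2-SVP in the gas phase for the 3-chlorophenyl member, 13.4 kcal/mol, is higher than that for the propyl member, 10.9 kcal/mol.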